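The drawing `CC[C:2]#[N+:3][N-:4][CH:7]=[CH2:8]>>CC[C:2]1=[N:3][N:4]=[CH:7][CH2:8]1` puts an ethyl group on C2 and a vinyl group on N4, and that vinyl group consists of C7, which bears one hydrogen, and C8, a methylene end. As drawn, from left to right, this step is a 1,5-electrocyclisation of an N-vinyl nitrile imine.

In the reactant, `CC[C:2]#[N+:3][N-:4][CH:7]=[CH2:8]`, an open chain runs from the ethyl group through C2, N3 and N4 to C7 and C8. C2 is joined to N3 by a triple bond as drawn, and it bears no hydrogen. N3 carries a formal positive charge and N4 a formal negative charge, so the two charges stand on neighbouring nitrogens and the molecule as a whole is neutral. Neither nitrogen bears a hydrogen or any group of its own: N3 has only C2 and N4 as neighbours, and N4 has only N3 and C7.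

The product, `CC[C:2]1=[N:3][N:4]=[CH:7][CH2:8]1`, is a closed ring of five atoms, in the order C2, N3, N4, C7, C8, and it is drawn with no formal charges. The ethyl group stands on C2 on both sides of the arrow, C7 keeps its one hydrogen and C8 keeps its two. Reactant and product are therefore isomers: no atom enters or leaves, and no hydrogen changes its place. In the ring, C8 is the one atom with four single bonds, and it lies between C2 and C7.

The one new bond is C2-C8, which joins the carbon bearing the ethyl group to the methylene end and closes the ring. No bond breaks outright. The bond C7-C8 drops to a single bond, and N4-C7 rises to a double bond, so the double bond of the vinyl group has moved one position along the chain, towards the nitrogen. C2-N3 goes from the triple bond of the reactant to the double bond of the ring. N4-N3 is drawn as a single bond on both sides of the arrow.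

A bond's progress is the share made of its change in Wiberg bond order from end to end of the path; the energies, electronic, in the gas phase, at B3LYP-D3(BJ)/def2-SVP, count from the minimum at the reactant end of the path. The barrier comes to 17.6 kcal/mol, the reaction energy to -37.5 kcal/mol. The saddle point has C2-C8 at 2.40 Å (bond order 0.33). The 104 steps of its class, computed alike, have a median of 26% for how far the forming bond has come at the saddle point, and eight of ten lie between 25% and 28%; here it is 26%: this step lies at that median. Of these steps the half with a reaction energy of -39.9 kcal/mol or under has its saddle points at a median of 26%, the other half at 27%: within a point of each other: in this class the two halves do not part; this step is of the less downhill half. Beside two other classes computed alike, from the most downhill on, each with its median reaction energy and the median of how far the bonds have come at its saddle points: this step's class, 104 steps: -39.9 kcal/mol, 26%; a 1,3-dipolar cycloaddition of a nitrone to a thiocarbonyl group, 32 steps: -15.2 kcal/mol, 34%; a loss of carbon monoxide from a furan-2,3-dione to an alpha-oxoketene, 307 steps: +19.0 kcal/mol, 68%. In this step's class the bonds have come within 2 points of the class's median in eight of ten or more of the steps: so much to allow for on a next step of the class. On the same geometries the more reliable ωB97M-V/def2-TZVP gives this step a reaction energy of -48.8 kcal/mol. At ωB97M-V/def2-TZVP the median reaction energy for this step's class would be about -51 kcal/mol in place of -39.9 kcal/mol.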